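`N[C@H:9]1C[O:4][C:3]1=[O:11]>>[O+:11]#[C-:3].N[C@H:9]1C[O:4]1` is the first reaction, and four of its atoms carry labels. C9 is a ring carbon with an amino group and one hydrogen on it. C3 is the carbonyl carbon next to C9 in the ring, and O11 is the oxygen doubly bonded to C3. O4 is the ring oxygen, held between C3 and an unlabelled methylene group that leads back to C9.

`O[CH:6]([NH2:7])[CH2:2]C[N:5]=[O:10]>>[H]/[N:7]=[CH:6]\O.C1[N:5]([OH:10])[CH2:2]1` is the second reaction, and five of its atoms carry labels. C6 is a chain carbon with a hydroxyl group, an amino group and one hydrogen on it. N7 is the nitrogen of that amino group and H7 is one of its two hydrogens. C2 is the methylene carbon joined to C6. An unlabelled methylene group links C2 to N5, and N5 is doubly bonded to O10, the two making up a nitroso group at the end of the chain.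

The reactant of the first reaction, `N[C@H:9]1C[O:4][C:3]1=[O:11]`, is a cyclic ester with four atoms in its ring: C9, C3, O4 and the unlabelled methylene carbon.

Two bonds break in it and one forms. C9-C3 breaks and O4-C3 breaks, which frees C3 from the ring. C9-O4 forms, and the two atoms that had held C3 between them are now joined directly.

What is left of the ring is `N[C@H:9]1C[O:4]1`, a ring of three atoms made of C9, O4 and the methylene carbon, with the amino group still on C9. C3 leaves with O11 as carbon monoxide, `[C-:3]#[O+:11]`, drawn with a triple bond, a negative formal charge on carbon and a positive one on oxygen. At the saddle point three of the four named atoms, C9, O4 and C3, form a ring, and the bond from C3 to O11 lies outside it.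

The reactant of the second reaction, `[NH2:7][CH:6](O)[CH2:2]C[N:5]=[O:10]`, is an open chain of three carbons. One end bears the hydroxyl and amino groups on C6, the other end bears the nitroso group.

Two bonds break and two form. C6-C2 breaks and cuts the chain. C2-N5 forms and closes a ring. N7-H7 breaks and O10-H7 forms, which moves the hydrogen from the amino nitrogen to the nitroso oxygen. C6-N7 rises to a double bond and N5-O10 drops to a single bond.

The products are `[H]/[N:7]=[CH:6]\O` and `[OH:10][N:5]1C[CH2:2]1`. In one, C6 keeps its hydroxyl group and its hydrogen and is doubly bonded to N7, which has one hydrogen left. The other is a ring of three atoms, N5, C2 and the unlabelled methylene carbon, with a hydroxyl group made of O10 and H7 on N5. At the saddle point the reacting atoms C6, N7, H7, O10, N5 and C2 form a ring of six.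

The two reactions have features in common. Each starts from a molecule with an amino group on a carbon whose bond to a neighbouring carbon is lost. Each ends with a three-atom ring holding one heteroatom and with a second, unsaturated fragment.

They part in much else. The first reaction begins with a ring and contracts it, and the second begins with a chain and closes a ring from it. The heteroatom of the new ring is oxygen in the first reaction and nitrogen in the second. The fragment that leaves has two atoms in the first reaction; in the second it holds a carbon, a nitrogen, an oxygen and three hydrogens. Every bond to hydrogen of the cyclic ester stands unchanged from start to end, whereas one of the chain's is exchanged for another.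

Read off the two drawings, in the second reaction a hydrogen is among the atoms whose bonds form or break, in the first reaction none is; both start from one molecule and end as more than one.

All barriers here stand at ωB97M-V/def2-TZVP on geometries from B3LYP-D3(BJ)/def2-SVP in the gas phase; each barrier is counted from the minimum at the reactant end of the path. A frequency calculation at B3LYP-D3(BJ)/def2-SVP gives the zero-point and thermal terms; the temperature is 298.15 K.

The first reaction's barrier in kcal/mol: electronic energy 59.5; with zero-point energy 54.9; enthalpy 55.8; free energy (harmonic, 1 atm) 53.5; free energy (low modes after Grimme, 1 M) 53.6. The barrier of the second reaction, kind by kind, in kcal/mol: 62.3 (electronic energy), 58.7 (with zero-point energy), 58.4 (enthalpy), 59.8 (free energy, harmonic, 1 atm), 59.2 (free energy, low modes after Grimme, 1 M).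

A move of the standard state from 1 atm to 1 M changes neither free-energy barrier: one species goes in and one saddle point comes out in each reaction. Apart from the standard state, the last step moves the first reaction's barrier by +0.1 and the second's by -0.6 kcal/mol: the low modes' treatment after Grimme.

Setting the ring that sheds carbon monoxide beside the chain that splits in two, the second reaction's barrier is the higher in both: by 2.8 kcal/mol in electronic energy and by 5.6 kcal/mol in free energy (low modes after Grimme, 1 M), a gap wider by 2.8 kcal/mol.

For the cyclic ester that gives up C3 and O11, -4.6 kcal/mol is the first reaction's zero-point step; the 665 reactions from one molecule with no hydrogen among the atoms whose bonds form or break, whose changing bonds close a ring of three, have a median of -1.8, with the first tenth at -2.6 and the last at -1.0 kcal/mol: it lies below the first. In the chain, where H7 passes from N7 to O10, -3.6 kcal/mol is the second reaction's zero-point step; the 320 reactions from one molecule, where a hydrogen goes from nitrogen to oxygen, have a median of -3.6, with the first tenth at -4.7 and the last at -2.2 kcal/mol: it lies between the two tenths.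

Placing ring and chain side by side, adding zero-point energy moves the first reaction's barrier by -4.6 and the second reaction's by -3.6 kcal/mol: the first reaction's step is the lower by 1.0 kcal/mol. Above 2,500 cm-1 the first reaction has five modes in the reactant and five at the saddle point, the second eight and seven; in both the first count equals the number of bonds to hydrogen atoms. Of the chain's bonds to hydrogen, N7-H7 breaks and O10-H7 forms; of the two zero-point steps the modes above 2,500 cm-1 give -0.9 in the first reaction and -4.1 kcal/mol in the second, 3.2 kcal/mol apart, the lower in the second reaction; all other modes together give -3.7 in the first and +0.5 kcal/mol in the second. Against the run of pairs of this kind, of which 78 in 100 show it, the reaction with a hydrogen among the atoms whose bonds form or break does not have the lower zero-point step.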